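`CC[C:6]1=[CH:7][C:2](=O)[C@@H:1]1F`

The bonds to name are C2-C1, C2-C7, C6-C1 and C7-C6, all in `CC[C:6]1=[CH:7][C:2](=O)[C@@H:1]1F>>CC/[C:6]([CH:7]=[C:2]=O)=[CH:1]/F`. The step drawn here, read from left to right, is an electrocyclic ring opening of a cyclobutenone to a vinylketene.

Reactant side, for my own later reference. There is one four-membered ring, and it holds a ketone and one carbon-carbon double bond. Walking round the ring gives C1, C2, C7, C6 and back to C1. C2 is the carbonyl carbon. C6 and C7 are the two alkene carbons. C1 is the one saturated ring carbon, drawn as a stereocentre, and it sits between C2 and C6.

Now the bookkeeping, bond by bond. C2-C1 breaks, and this is the one bond on the list that goes away entirely. Nothing new is joined: every bond that survives links atoms that were already neighbours in the ring. C7-C6 drops to a single bond. C6-C1 rises to a double bond. C2-C7 rises to a double bond. The oxygen stays double-bonded to C2, so C2 ends up as the central carbon of a ketene, with a double bond on each side. Counting the drawn double bonds gives two in the reactant and three in the product, and the ring is gone. The carbon skeleton of the product reads as an open chain: C1, C6, C7, C2, then the oxygen.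

What the reacting atoms carry, as drawn. C1 bears a fluorine and one hydrogen, and it keeps both through the step. The fluorine therefore sits right on one end of the breaking bond. C2, the other end of that bond, bears only the oxygen. C6 bears an ethyl group and is bonded to C1 and C7 on both sides of the arrow. C7 bears one hydrogen. In the product, C1 is the vinylic end of the chain, with its fluorine, and the C6-C1 double bond is drawn with a defined geometry. The ethyl group stays on C6, at the branch point of the chain.

A bond's progress is the share made of its change in Wiberg bond order from end to end of the path; the energies, electronic, in the gas phase, at B3LYP-D3(BJ)/def2-SVP, count from the minimum at the reactant end of the path. This step's barrier is 35.0 kcal/mol and its reaction energy -4.0 kcal/mol. The saddle point in numbers: C2-C1 2.12 Å (bond order 0.40). The breaking bond has come 59% of its way at the saddle point; the 632 steps of its class computed alike show a median of 59%, eight of ten between 56% and 63%: this step lies inside that span. Up to a reaction energy of -1.5 kcal/mol, their median, these steps make up the half with the lower reaction energies, with saddle points at a median of 58%; the other half at 60%: in this class the bonds have come less far at the saddle points of the steps with the lower reaction energies; this step is of the half with the lower reaction energies. Its class beside two others computed alike, in the order of their median reaction energies; each gives that median and the median of how far the bonds have come at the saddle points: a 1,3-dipolar cycloaddition of a nitrile imine to an alkyne, 149 steps: -107.9 kcal/mol, 15%; a [2+2] cycloaddition of two ketenes to a cyclobutane-1,3-dione, 68 steps: -27.8 kcal/mol, 39%; this step's class, 632 steps: -1.5 kcal/mol, 59%. In this step's class the bonds have come within 4 points of the class's median in eight of ten or more of the steps: so much to allow for on a next step of the class; less far the lower that next step's reaction energy.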